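A: The first thought comes on seeing the structures, `CC(=O)c1c[n:5][c:9]([N:7]=[N+:3]=[N-:8])cn1>>CC(=O)c1c[n:5]2[c:9](cn1)[n:7][n:3][n:8]2`. The forecaster thought the azido group on C9 would have to bend out of its straight line and swing N8 toward N5.

B: Let me read the drawing. The six-membered ring holds two nitrogens, and C9 stands next to N5. The chain N7, N3, N8 hangs on C9, and the acetyl group sits on another ring carbon. The new bond is N5-N8. The product carries a five-membered ring fused to the six-membered one.

A: As drawn, from left to right, this step is an azide-tetrazole ring closure.

B: What should set the height of the climb?

A: The forecaster reasoned that two things would matter most: the cost of bending the azide and the nucleophilicity of N5.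

B: And how good a nucleophile should N5 be?

A: A poor one, in the forecaster's view. The forecaster argued that the second ring nitrogen would drain density away from N5. It reasoned that the acetyl group would withdraw still more, but mistook this for a pull through the pi system: the group is meta to N5, so its effect there is mainly inductive.

B: Where would that leave the barrier?

A: The forecaster concluded that the weak donor would push the barrier up, and that the entropy cost of a tight cyclic transition state would add to it.

B: And the geometry at the top?

A: The forecaster reasoned that N5 and N8 would start apart in the conformer with the azide turned toward N5. It assumed the product bond would be an ordinary nitrogen-nitrogen single bond. It reasoned that the transition state would lie around the middle of that contraction, with the azide clearly bent. It judged the transition state to be central.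

B: Then to the calculation. On what footing do its energies stand?

A: The level is ωB97M-V/def2-TZVP//B3LYP-D3(BJ)/def2-SVP in the gas phase and the energies are given in free energy (harmonic, 1 M), unless something else is named; a barrier is counted from the reactant at its lowest located minimum. The saddle point has a single imaginary frequency of 274i cm-1, and the path runs in one stage.

B: How high is the climb?

A: The calculation arrives at a 21.1 kcal/mol barrier in free energy (harmonic, 1 M) above the reactant at its lowest located minimum at ωB97M-V/def2-TZVP//B3LYP-D3(BJ)/def2-SVP in the gas phase. The blind forecast of 25.0 kcal/mol for the barrier in free energy (harmonic, 1 M) above the reactant at its lowest located minimum at ωB97M-V/def2-TZVP//B3LYP-D3(BJ)/def2-SVP in the gas phase was 3.9 kcal/mol too high.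

B: And the balance between the two ends?

A: The step comes with a reaction energy of -0.4 kcal/mol in free energy (harmonic, 1 M) between the separate, relaxed molecules of the two sides at ωB97M-V/def2-TZVP//B3LYP-D3(BJ)/def2-SVP in the gas phase.

B: Now the new bond. What are its lengths?

A: The path ends with N5-N8 measuring 1.35 Å at the product end of the path, and the optimised saddle point has N5-N8 measuring 1.95 Å at the transition state. The forecast of 2.05 Å for N5-N8 was 0.10 Å too long, which counts as a hit.

B: What do the charges on the two reacting atoms do?

A: The bond orders are of Wiberg's kind, in the IAO basis and the charges are IAO charges, at B3LYP-D3(BJ)/def2-SVP. The charges open with -0.29 e on N5 at the reactant end of the path and -0.10 e on N8. Next come -0.15 e on N5 at the transition state and -0.05 e on N8.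

B: And the bonds around the chain, how far have they come?

A: The computed structure carries an N5-N8 bond order of 0.48, beside a C9-N7 bond order of 1.24 and an N3-N8 bond order of 2.10. N5-N8 has covered 39% of the way to its product bond order.

B: So what is the look of this transition state?

A: The blind forecast that the transition state would be central does not hold: this is an early transition state.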